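Which atoms and bonds change in this step, and what margin should I keep on its barrier for a further step?

Let us begin with the groups on the reacting atoms, as drawn in `CC/[C:5](=[N:7]\C)[C:6](C)=[N+:9]=[N-:1]>>CC[c:5]1[n:7](C)[n:1][n:9][c:6]1C`.

As drawn, from left to right, this step is a ring closure of an alpha-diazoimine to a 1,2,3-triazole.

The open-chain reactant carries an ethyl group on C5 and a methyl group on N7, and C5 is double-bonded to N7. C5 is joined by a single bond to C6, which bears a methyl group and is double-bonded to N9. N9 holds a formal positive charge and is double-bonded to the terminal nitrogen N1, which holds a formal negative charge. N7-N1 forms as the one new bond. The product ring has five members: C5, N7, N1, N9 and C6. In the neutral product, N7-C5 and C6-N9 drop to single bonds and C5-C6 gains double-bond character.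

The structures are the gas-phase ones throughout, and a solvent model is laid on them in single-point calculations; every barrier here is an electronic energy at B3LYP-D3(BJ)/def2-SVP; barriers are heights above the reactant at its lowest located minimum.

For this step the calculation gives a barrier of 7.3 kcal/mol in a conductor-like polarizable continuum model of acetonitrile and of 7.2 kcal/mol in the SMD (solvation model based on density) continuum model of acetonitrile, and the shift is -0.1 kcal/mol.

Taking the 92 counted steps of the class together, the shift of the barrier has -0.6 kcal/mol as its median and -0.7 kcal/mol to -0.4 kcal/mol as the span of eight in ten; this step, itself counted, lies above that span.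

As for a further step of this class, the class's rule gives that step's barrier in the SMD model of acetonitrile as the one in the conductor-like model of acetonitrile less 0.6 kcal/mol, plus or minus 0.2 kcal/mol, the span's greatest distance from the median; the margin is as wide as the shift scatters in the class and says nothing of a model's accuracy.

On the present step 7.3 kcal/mol less 0.6 kcal/mol comes out at 6.7 kcal/mol, while the SMD model of acetonitrile gives 7.2 kcal/mol; the gap, 0.5 kcal/mol, lies outside the margin; with nothing taken off the gap would be 0.1 kcal/mol: on this step the rule does worse than leaving the barrier as it is.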